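`COC(=O)[C:10]1=[C:2](c2ccccc2F)[N:5](C)[C:3](=[O:6])[C:9]1=[O:4]>>COC(=O)[C:10](/[C:2](c1ccccc1F)=[N:5]/C)=[C:9]=[O:4].[C-:3]#[O+:6]`

`COC(=O)[C:10]1=[C:2](c2ncco2)[N:5](C)[C:3](=[O:6])[C:9]1=[O:4]>>COC(=O)[C:10](/[C:2](c1ncco1)=[N:5]/C)=[C:9]=[O:4].[C-:3]#[O+:6]`

The two reactions drawn here belong to one class: read from left to right, each is a loss of carbon monoxide from a pyrrole-2,3-dione to an imidoylketene.

In the 2-fluorophenyl member and the oxazol-2-yl member alike, the reactant is built on a five-membered ring of C2, N5, C3, C9 and C10, with a double bond between C10 and C2. N5 carries a methyl group and C10 a methyl ester. C3 and C9 are neighbouring ring carbonyl carbons, bearing O6 and O4. Two bonds break in each reaction: N5-C3 and C3-C9. No bond forms between atoms that were unbonded in the reactant. The ring opens, and C3 with O6 becomes carbon monoxide, one of the two products. C3-O6 rises to a triple bond; in the remaining chain, N5-C2 rises to a double bond, C10-C2 drops to a single bond and C9-C10 rises to a double bond. The other product is therefore an imidoylketene: C2 is an imine carbon joined to the methyl-bearing N5, while C10, still holding the ester, is the ketene carbon attached to C9, which bears O4. The one changed group stands on C2. This atom breaks neither of the two bonds, but its own bonds to N5 and C10 change order, and its neighbour N5 is an end of the breaking bond N5-C3. In the 2-fluorophenyl member, C2 carries a benzene ring with fluorine on the carbon adjacent to the point of attachment. In the oxazol-2-yl member, C2 carries a five-membered ring of three carbons, one nitrogen and one oxygen, attached through the carbon between nitrogen and oxygen.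

Gaps of 1.0 kcal/mol or less are left uncalled; the zero of both barriers is the reactant at its lowest located minimum; the barriers are given at B3LYP-D3(BJ)/def2-SVP, in the gas phase, all of them; the geometries come from B3LYP-D3(BJ)/def2-SVP for both kinds of energy, the harmonic frequencies from the same level; for the free energies every molecule counts as an ideal gas at 1 atm and 298.15 K. In electronic energy, the 2-fluorophenyl member has a barrier of 45.4 kcal/mol and the oxazol-2-yl member one of 44.2 kcal/mol; between the two lies a gap of 1.2 kcal/mol, the oxazol-2-yl member being the lower. The barriers in free energy are 41.1 kcal/mol for the 2-fluorophenyl member and 40.0 kcal/mol for the oxazol-2-yl member: the oxazol-2-yl member has the lower barrier, by 1.1 kcal/mol. With the change of the kind of energy the 2-fluorophenyl member's barrier moves by -4.3 kcal/mol and the oxazol-2-yl member's by -4.2 kcal/mol; the gap, the oxazol-2-yl member's barrier less the 2-fluorophenyl member's, goes from -1.2 kcal/mol to -1.1 kcal/mol: a move of 0.1 kcal/mol. Among 202 counted pairs that 139 reactions of the class form, 4.6 kcal/mol is the median size of a barrier's move and 0.3 kcal/mol that of a gap's; eight of ten gaps move by 0.8 kcal/mol or less; the order that is called in electronic energy, in 139 pairs, stands in free energy in 133, is turned round in none and is too close to call in 6; the count takes in this pair too. Should a further pair of this class come up, take the gap in electronic energy as the estimate of the gap in free energy, usually to within 0.8 kcal/mol; the barriers themselves move at least twice as far: 4.6 kcal/mol in the median against 0.3 kcal/mol; what is counted is what the change of the kind of energy does to a pair's gap, not the error of the harmonic treatment. This pair's gap moves by 0.1 kcal/mol, within the allowance of 0.8 kcal/mol; the pair's order holds: the oxazol-2-yl member has the lower barrier in electronic energy and in free energy.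

How often such an estimate holds was counted on some computed cases of the class; for further cases it may hold less often.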